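`c1(OC)c(cccc1)-c1c[cH:4][c:6](cc1)[C:3](=[O:5])[N:9]1[C@H:1]([C:7](=[O:8])O)CO[C@@H:2]1C(C)(C)C`

A: The part that moves is C3-N9, the bond joining a carbonyl carbon to a ring nitrogen in this molecule: `c1(OC)c(cccc1)-c1c[cH:4][c:6](cc1)[C:3](=[O:5])[N:9]1[C@H:1]([C:7](=[O:8])O)CO[C@@H:2]1C(C)(C)C`.

B: The motion is a turn around the bond from carbon to nitrogen of a tertiary amide.

A: What sits on each end?

B: C3 carries the carbonyl oxygen O5 and the aromatic carbon C6, and that benzene ring bears a methoxyphenyl ring at its far position. N9 belongs to an oxazolidine ring. One neighbour, C1, holds the carboxylic acid through C7. The other, C2, holds a tert-butyl group and also the ring oxygen.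

A: Both energies and geometries were computed with OrbMol v2 (a neural network potential). Which neighbour of N9 faces O5 at each end of the motion?

B: C1 and C2 trade places: C1 is on the side of O5 before the turn, C2 after the turn. The torsion O5-C3-N9-C1 passes from about 15° before the turn to 112° at the saddle and to about -170° after the turn. Before the turn the dihedral angle O5-C3-N9-C2 is about 175°, at the transition state -116°, after the turn about -15°.

A: Does the bond stretch on the way, and does N9 fold?

B: C3-N9 runs from 1.37 Å through 1.44 Å in the transition structure to 1.37 Å. The sum of the three bond angles at N9 is 357° before the turn, about 345° at the transition state and 356° after the turn. At the transition state both groups on N9 lean away from O5, one on each face of the carbonyl plane.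

A: Do the aromatic ring and the acid stay still while this happens?

B: C6-C3 turns as well on the way. The tilt about C6-C3, counted from flat, goes from about 55° before the turn to about 5° in the transition structure and to about 75° after the turn. C3-C6 is 1.50 Å at all three points. The group joined through C1-C7 turns as well. At the transition state the dihedral angle N9-C1-C7-O8 comes to -98°; it is about -25° before the turn and about -160° after the turn.

A: How high is the barrier?

B: Numbers mean gas-phase electronic energy, counted from the first minimum. The path climbs to a saddle point 12.7 kcal/mol above the start. A single initial conformer lies behind the barrier.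

A: Where does the path finish?

B: The end lies 1.5 kcal/mol above the start. That leaves 11.2 kcal/mol for the reverse step.

A: OrbMol v2 approximates ωB97M-V with def2-TZVPD. Is there a second path for this bond?

B: Just one of the two paths over the top was computed.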